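`COC/[CH:5]=[S+:6]/[O-:7].COC(=O)[C:4]#[C:3]C(F)(F)F`

The ring of atoms in which the bonds change takes in C5, S6 and O7 of one partner and C3 and C4 of the other: `COC/[CH:5]=[S+:6]/[O-:7].COC(=O)[C:4]#[C:3]C(F)(F)F>>COC[C@@H:5]1[S:6][O:7][C:4](C(=O)OC)=[C:3]1C(F)(F)F`. At the saddle point these reacting atoms form a ring of five atoms. In the partner with sulfur, C5 carries one hydrogen and the methoxymethyl group and is double-bonded to S6, which bears a positive formal charge and is joined to O7, which bears a negative one. The chain C5, S6, O7 thus offers two ends, C5 and O7, to another molecule. The other partner holds a carbon-carbon triple bond, C3-C4, with the trifluoromethyl group on C3 and the methyl ester group on C4. Which end of the chain meets which carbon? The product as drawn answers it: C5 is bonded to C3 and O7 is bonded to C4, so the carbon with the trifluoromethyl group stands next to C5 and the carbon with the ester group stands next to O7. Two bonds form, C5-C3 and O7-C4, in the same step. C5-S6 drops to a single bond. C3-C4 drops to a double bond, which stays in the product ring. The ring of the product runs C5, S6, O7, C4, C3 and back to C5. S6 stays bonded to both C5 and O7, and the two formal charges of the sulfur partner are absent from the product. C5 is now a stereocentre with four different neighbours: hydrogen, the methoxymethyl group, S6 and C3. The methoxymethyl, ester and trifluoromethyl groups keep all their own bonds and stay on the atoms that carried them.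

No structure was relaxed in a solvent: each number there rests on single points at the gas-phase geometries and is set against the gas phase; energies are electronic, at B3LYP-D3(BJ)/def2-SVP, the barrier counted from the complex of the two partners; 0.5 kcal/mol or less counts as about the same. The calculation gives this step a barrier of 14.3 kcal/mol in the gas phase. The conductor-like model lowers the barrier by 0.7 kcal/mol in acetonitrile and lowers it by 0.4 kcal/mol in toluene: the second counts as about the same as in the gas phase. SMD lowers the barrier by 1.2 kcal/mol in acetonitrile and lowers it by 1.0 kcal/mol in toluene. For toluene SMD leaves the barrier 0.6 kcal/mol below the conductor-like model's, the larger of the two gaps between the models. By charge is meant the IAO charge. The labelled atoms are C3 and C4 of the triple bond and C5, S6 and O7 of the partner with sulfur; at them C5-C3 and O7-C4 form, C5-S6 drops to a single bond and C3-C4 drops to a double bond. At the transition state the labelled atoms bear 0.27 e less charge, signs aside, than at the reactant end of the path. In every 100 steps computed alike whose labelled atoms bear over 0.10 e less charge, signs aside, at the transition state, acetonitrile in the conductor-like model lowers the barrier in 31, raises it in 33 and leaves it about the same in 36: this step belongs to the 31 with the lower barrier; in SMD acetonitrile lowers this step's barrier.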